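Which bonds have to be made, and which have to give up a double bond, in this step, `C1C[N+:7]([O-:5])=[CH:2]C1.C[C:6](C)=[CH:9][N+](=O)[O-]>>C[C:6]1(C)[C@H:2]2CCC[N:7]2[O:5][C@@H:9]1[N+](=O)[O-]`? Read the drawing with me. O5 stands on N7, and N7 carries a double bond to C2. On the other molecule, C6 carries two methyl groups, C9 carries the nitro group, and C6-C9 is the double bond. Two bonds form: C2-C6 and O5-C9. C2-N7 drops to a single bond, and C6-C9 drops to a single bond. What breaks outright? Nothing in the drawing. As drawn, from left to right, this step is a 1,3-dipolar cycloaddition of a nitrone to an alkene.

Where was the geometry found? The saddle point and the minima on both sides were optimised at B3LYP-D3(BJ)/def2-SVP, and each other level in this case is a single point on those structures. At the saddle point the reacting atoms form a ring of five atoms, and its shape is exo, with the nitro group as the reference group.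

What stays open? How far does the barrier differ when you keep these structures and change the basis set? How far does it differ when functional and basis set both change?

For the numbers that come now, unless something else is named, an energy here is an electronic energy at B3LYP-D3(BJ)/def2-SVP in the gas phase and a barrier is counted from the separated molecules. Start with the basis set alone. Going from B3LYP-D3(BJ)/def2-SVP to B3LYP-D3(BJ)/6-31G(d)//B3LYP-D3(BJ)/def2-SVP, in electronic energy in the gas phase, moves the barrier, counted from the separated molecules, by 0.5 kcal/mol: the two values count as about the same. Now change both functional and basis set. Going from B3LYP-D3(BJ)/def2-SVP to ωB97X-D/6-311+G(d,p)//B3LYP-D3(BJ)/def2-SVP, in electronic energy in the gas phase, raises the barrier, counted from the separated molecules, by 4.5 kcal/mol.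

How high is the barrier itself? One set of structures, the saddle point and the minima on both sides as optimised at B3LYP-D3(BJ)/def2-SVP, gives a barrier in electronic energy above the separated molecules in the gas phase of 8.0 kcal/mol at B3LYP-D3(BJ)/def2-SVP, 8.5 kcal/mol at B3LYP-D3(BJ)/6-31G(d) and 12.5 kcal/mol at ωB97X-D/6-311+G(d,p).

What about the other end of the step, the product `CC1(C)[C@@H]([N+](=O)[O-])ON2CCC[C@@H]21`? You start from a -27.5 kcal/mol reaction energy at B3LYP-D3(BJ)/def2-SVP in the gas phase, in electronic energy, between the separate, relaxed molecules of the two sides. Next comes a -28.1 kcal/mol reaction energy at B3LYP-D3(BJ)/6-31G(d)//B3LYP-D3(BJ)/def2-SVP in the gas phase, in electronic energy, between the separate, relaxed molecules of the two sides. The third value is a -29.8 kcal/mol reaction energy at ωB97X-D/6-311+G(d,p)//B3LYP-D3(BJ)/def2-SVP in the gas phase, in electronic energy, between the separate, relaxed molecules of the two sides.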